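`O=[CH:7][NH:9]C1CC1`

In the formamide of cyclopropylamine, the carbonyl carbon C7 carries a hydrogen, H7, and a doubly bonded oxygen, and a single bond joins it to the nitrogen N9. N9 carries a hydrogen of its own, H9, and a cyclopropyl group, a ring of three carbon atoms attached through one ring carbon. The step, drawn with labels on the reacting atoms, is `O=[CH:7][NH:9]C1CC1>>[H][H].O=[C:7]=[N:9]C1CC1`. Its class: steps of two public data sets, computed anew, in which bonds between the same elements form, break and change their order in the same pattern. The reactant is a single neutral molecule, and no atom in the drawing bears a formal charge. H7 stands on carbon and H9 on nitrogen, so the two hydrogens that leave sit on neighbouring atoms, one at each end of the C7-N9 bond. Both come from the same molecule, and no second reactant takes part. Two bonds break, C7-H7 and N9-H9. The carbonyl oxygen stays on C7 with its double bond as drawn, and the cyclopropyl group stays on N9, with none of its ring bonds among those that change. At the saddle point, the reacting atoms C7, H7, H9 and N9 form a ring of four atoms. What is new in the products is the H7-H9 bond of dihydrogen and, in cyclopropyl isocyanate, the C7-N9 bond, which rises to a double bond. C7 now bears the oxygen and N9 and no hydrogen; N9 now bears C7 and the cyclopropyl group and no hydrogen.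

Electronic energies in the gas phase, barriers from the minimum at the reactant end of the path; both levels on geometries from B3LYP-D3(BJ)/def2-SVP. 85.5 kcal/mol at M06-2X/def2-TZVP, 84.1 kcal/mol at ωB97M-V/def2-TZVP: this step's barrier moves by -1.4 kcal/mol between the two. Among the 52 steps of its class computed alike the median move is -1.1 kcal/mol; between -1.6 kcal/mol and -0.6 kcal/mol lie eight of ten: this step lies inside that span. What to allow for on a next step of this class computed alike: 0.5 kcal/mol around the barrier at M06-2X/def2-TZVP with the class's median added, as in eight of ten or more of these steps. This step's own sum, 84.4 kcal/mol, misses its barrier at ωB97M-V/def2-TZVP by 0.3 kcal/mol: within the allowance; taken as it is, the barrier at M06-2X/def2-TZVP misses that at ωB97M-V/def2-TZVP by 1.4 kcal/mol; this step is one of the 52 steps counted.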